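`CC(=O)c1ccc(/[CH:2]=[CH:5]\[CH2:1][SiH3:6])cc1>>CC(=O)c1ccc([C@H:2]([CH:5]=[CH2:1])[SiH3:6])cc1`

`c1ccc(/[CH:2]=[CH:5]\[CH2:1][SiH3:6])cc1>>c1ccc([C@H:2]([SiH3:6])[CH:5]=[CH2:1])cc1`

The two reactions drawn here belong to one class: read from left to right, each is a 1,3-silyl shift of an allylsilane.

The one change between the two structures is an acetyl group on the benzene ring: the 4-acetylphenyl member carries it on the ring carbon opposite the one bonded to C2, and the phenyl member has a hydrogen at that spot. Each starting molecule is a three-carbon chain with a carbon-carbon double bond between C2 and C5. C2 carries the ring, C5 is the middle carbon with one hydrogen, and C1 is a methylene bearing the silyl group, whose silicon is Si6. In both members the Si6-C2 bond forms and the Si6-C1 bond breaks. C1-C5 rises to a double bond and C5-C2 drops to a single bond. The ring stands on C2, an atom that gains a bond to silicon, and the acetyl group stands on that ring, away from the reacting atoms, with the ring between them. The product of each member has C2 carrying a hydrogen, the ring, the silyl group and a vinyl group made of C5 and C1, with a methylene end at C1.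

Either member's barrier starts from the reactant at its lowest located minimum; a gap is called only where it is larger than 1.0 kcal/mol; the numbers compared are electronic energies in the gas phase; the energies at both levels rest on the geometries optimised at B3LYP-D3(BJ)/def2-SVP. At B3LYP/def2-SVP one finds a barrier of 48.7 kcal/mol for the 4-acetylphenyl member and of 49.7 kcal/mol for the phenyl member; at 1.0 kcal/mol apart the two are too close to call. The 4-acetylphenyl member's barrier stands at 47.5 kcal/mol and the phenyl member's at 48.6 kcal/mol at B3LYP-D3(BJ)/def2-SVP, a gap of 1.1 kcal/mol with the 4-acetylphenyl member as the lower. With the change of level the 4-acetylphenyl member's barrier moves by -1.2 kcal/mol and the phenyl member's by -1.1 kcal/mol; the gap between the two, counted as the phenyl member's barrier less the 4-acetylphenyl member's, changes from +1.0 kcal/mol to +1.1 kcal/mol, by 0.1 kcal/mol. With 245 pairs of 186 reactions of this class counted, by size, the median move is 2.0 kcal/mol for a barrier and 0.4 kcal/mol for a gap, and eight gaps of ten move by 0.8 kcal/mol or less; the order that is called at B3LYP/def2-SVP, in 158 pairs, stands at B3LYP-D3(BJ)/def2-SVP in 145, is turned round in none and is too close to call in 13; the count holds this pair too. Should a further pair of this class come up, what the gap is at B3LYP/def2-SVP serves as the estimate at B3LYP-D3(BJ)/def2-SVP, and 0.8 kcal/mol is what eight of ten keep within; a barrier by itself moves by 2.0 kcal/mol in the median, at least twice as far as a gap (0.4 kcal/mol); the 0.8 kcal/mol comes from the spread of the gaps' moves and holds nothing of the error of either level. The gap of this pair moves by 0.1 kcal/mol, which lies within the 0.8 kcal/mol of eight in ten; too close to call at B3LYP/def2-SVP, the pair's order is called at B3LYP-D3(BJ)/def2-SVP: the 4-acetylphenyl member has the lower barrier.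

How often such an estimate holds was counted on some computed cases of the class; for further cases it may hold less often.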